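The structures of `FC[C:5]#[CH:7].Cl[B:3](Cl)[Cl:6]>>FC/[C:5](=[CH:7]/[Cl:6])[B:3](Cl)Cl` place a fluoromethyl group on C5 and a hydrogen on C7, the two carbons of the terminal alkyne, while B3 of boron trichloride carries three chlorines, Cl6 among them. As drawn, from left to right, this step is a haloboration of an alkyne, boron and the halogen adding to one side over four centres. B3-Cl6 breaks, and Cl6 passes from boron to the terminal carbon, where C7-Cl6 forms. At the other alkyne carbon, C5-B3 forms. The carbon-carbon triple bond C5-C7 becomes a double bond. The product is an alkene in which C5 bears the dichloroboryl group beside the fluoromethyl group and C7 bears Cl6 beside its hydrogen, with B3 and Cl6 cis across the new double bond. Barriers from the separated molecules, in electronic energy, in the gas phase, on geometries optimised at B3LYP-D3(BJ)/def2-SVP. +4.4 kcal/mol: by so much this step's barrier moves from B3LYP-D3(BJ)/def2-SVP, 12.6 kcal/mol, to ωB97M-V/def2-TZVP, 17.0 kcal/mol. The class's own record, 53 steps computed alike: a median move of +4.2 kcal/mol, eight of ten from +2.6 kcal/mol to +4.9 kcal/mol: this step lies inside that span. A next step of this class computed alike: its barrier at B3LYP-D3(BJ)/def2-SVP plus the class's median, give or take 1.6 kcal/mol, is what to expect at ωB97M-V/def2-TZVP: it held in eight of ten or more of these steps. Left as it stands, this step's 12.6 kcal/mol at B3LYP-D3(BJ)/def2-SVP lies 4.4 kcal/mol from its barrier at ωB97M-V/def2-TZVP; the sum with the median, 16.8 kcal/mol, is 0.2 kcal/mol off, within the allowance. The 53 steps counted include this step.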